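Study note. The ring of atoms where the bonds change belongs to this reaction: `F[C:6](=[CH2:9])[CH:7]=[O:4].CCO[CH:8]=[CH2:5]>>CCO[C@@H:8]1[CH2:9][C:6](F)=[CH:7][O:4][CH2:5]1`. At the saddle point six reacting atoms make that ring, running C9, C6, C7, O4, C5, C8 and back to C9, and the calculation has this saddle point as exo. Labels are the atom-map numbers in the structures.

On the left of the arrow, the aldehyde supplies four atoms in a row, C9, C6, C7 and O4, with double bonds at C9-C6 and C7-O4 and a single bond at C6-C7 between them. Fluorine is on C6. The vinyl ether supplies the other two atoms, C8 and C5, joined by a double bond; C8 carries the ethoxy group and C5 is the methylene end. So the ends of the row are C9 and O4, and the ends of the ether's double bond are C8 and C5.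

Now the pairing as drawn. C9-C8 forms, a new carbon-carbon bond from the methylene end of the aldehyde to the ethoxy-bearing carbon. O4-C5 forms, a new bond from the carbonyl oxygen to the methylene end of the ether. Three double bonds go in and one comes out: C9-C6, C7-O4 and C8-C5 each drop to a single bond, and C6-C7 rises to a double bond. Two bonds form, none breaks, and all six changes belong to the same step.

Read around the product. O4 is bonded to C7 and C5, and C7 is joined to C6 by the double bond, with fluorine still on C6. C9 is now a methylene between C6 and C8. C8 carries the ethoxy group and a hydrogen, and it is a stereocentre as drawn. The product ring has six atoms, five carbons and one oxygen.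

How high is the saddle point on the way there?

No structure was relaxed in a solvent: each number there rests on single points at the gas-phase geometries and is set against the gas phase; energies are electronic, at B3LYP-D3(BJ)/def2-SVP, the barrier counted from the complex of the two partners; 0.5 kcal/mol or less counts as about the same. For the step as drawn, the calculation gives a barrier of 30.8 kcal/mol in the gas phase. With the conductor-like model, acetonitrile lowers the barrier by 0.5 kcal/mol; toluene lowers it by 0.3 kcal/mol: both count as about the same as in the gas phase. With SMD, acetonitrile lowers the barrier by 1.0 kcal/mol; toluene lowers it by 0.7 kcal/mol. Which of the two continuum models is used, the conductor-like one or SMD, moves the barrier by no more than 0.5 kcal/mol for either solvent. By charge is meant the IAO charge. The labelled atoms are C9, C6, C7 and O4 of the aldehyde and C8 and C5 of the vinyl ether: C9-C8 and O4-C5 form, C6-C7 rises to a double bond, and C9-C6, C7-O4 and C8-C5 drop to single bonds. At the transition state the labelled atoms bear 0.35 e less charge, signs aside, than at the reactant end of the path. Of every 100 steps computed alike whose labelled atoms bear over 0.10 e less charge, signs aside, at the transition state, acetonitrile in the conductor-like model lowers the barrier in 31, leaves it about the same in 36 and raises it in 33: this step is one of the 36 with about the same barrier; in SMD acetonitrile lowers this step's barrier.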